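`[CuH:4]<-1<-2(<-[CH:3](=[CH2:1]2)C[C@H]2N=C(N)C=C(C2)C)<-[P](CC[P]1(C(C)C)C(C)C)(C(C)C)C(C)C`

The hydrogen H4 and the side-on alkene C3-C1 sit on copper Cu4: `[CuH:4]<-1<-2(<-[CH:3](=[CH2:1]2)C[C@H]2N=C(N)C=C(C2)C)<-[P](CC[P]1(C(C)C)C(C)C)(C(C)C)C(C)C>>[Cu:4]<-1(<-[P](C(C)C)(CC[P]1(C(C)C)C(C)C)C(C)C)[CH2:1][CH2:3]C[C@@H]1CC(C)=CC(=N1)N`. In the starting complex Cu4 carries bis(diisopropylphosphino)ethane, and both of its phosphorus atoms are bonded to the metal. The alkene is terminal, with C1 as its end carbon. C3 carries a methylene group that leads to a stereocentre in a six-membered ring. This ring holds one nitrogen, an amino group and a methyl group, and its bonds stay untouched in the drawing. Which carbon of the alkene receives H4? By the drawing, C3-H4 forms while Cu4-H4 and Cu4-C3 break. In kind, the step is an insertion of an alkene into a copper-hydrogen bond that leaves copper on the end carbon. In the final form, Cu4 holds the chelate and the alkyl chain through C1. Does the calculation decide this direction? The drawing fixed the direction of addition, the calculation did not choose it, and the direction with Cu4 on C3 is not covered here. Does another part of the molecule compete? No other reactive group of the molecule was tried. Which spin state applies? All three points were treated with paired spins, as a singlet. A neural network potential named OrbMol v2 gave coordinates and energies; the potential was trained to reproduce ωB97M-V/def2-TZVPD, and a small network, taught at that level on copper hydride insertions that leave copper on the inner carbon and on like steps at other metals, but on none that leave copper on the end carbon, corrected both geometries and energies. What happens to the bonds at the metal on the way up? In the starting form Cu4-H4 is 1.59 Å, at the top of the barrier 1.61 Å. Cu4-C3 moves from 2.18 Å in the starting form to 2.10 Å at the top of the barrier. What happens within the alkene? C3-C1 passes from 1.36 Å in the starting form to 1.43 Å at the top of the barrier. What length does the new bond reach? C3-H4 is 1.67 Å at the top of the barrier. Bond lengths at the end are not given, as too few were checked. What energies does the step involve? Energies are gas-phase electronic energy, measured from the starting form. This step has an activation barrier of 10.1 kcal/mol. The barrier comes from a single starting conformer. Counted from the start, the final form is 13.9 kcal/mol lower. The final form then faces 24.0 kcal/mol for the reverse step. Zero-point energy is not part of the electronic energies, while a hydrogen moves in this step.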